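What could the forecaster see, and what was hidden from it? It saw two drawn molecules, `C/[CH:2]=[CH:7]\[OH:5]` and `C[CH:1]=[O:6]`, the product `CC(O)C(C)C=O`, and the list of bonds that change. It saw no energy, no distance and no bond order from any calculation.

The drawn structures already say which bonds are at stake. C1-C2 forms, O6-H5 forms, and O5-H5 breaks. The reacting atoms C1, C2, C7, O5, H5 and O6 close a ring of six at the transition state. To keep the names straight: partner A is `C/[CH:2]=[CH:7]\[OH:5]`, which bears C2, O5, C7 and H5, and partner B is `C[CH:1]=[O:6]`, which bears C1 and O6.

How did the forecaster get from there to a barrier? The forecaster reasoned that passing a hydrogen from one oxygen to another should be easy. It reasoned that the cost would come from charge building up as the carbon-carbon bond formed. It expected the methyl group on C2 to help the attack, and it expected the methyl group on C1 to make the carbonyl carbon somewhat less willing. The forecaster concluded that an uncatalysed gas-phase reaction would still have to pay for all this in its barrier.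

Where on the path would the transition state lie? The forecaster thought that the release of energy would pull it toward the reactants, while it thought that carbon-carbon bond formation would push it toward the middle. It expected a central transition state, with the hydrogen somewhere midway between its two oxygens.

What has to be known to test the geometry? The distances in the ring at the saddle point. The calculation gives 2.20 Å for C1-C2 and 1.23 Å for O6-H5 and 1.19 Å for O5-H5 at the transition state. For scale, the path ends with a C1-C2 distance of 1.55 Å at the product end of the path and an O6-H5 distance of 0.97 Å.

How far have the bonds changed? A definition is needed here: by bond order is meant the Wiberg bond order in the IAO basis, by charge the IAO charge, at B3LYP-D3(BJ)/def2-SVP. On that measure, on average the three forming and breaking bonds stand at 43% of their change in bond order at the transition state. For the two bonds to H5, at the transition state, O5-H5 and O6-H5 are about equally far along.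

How high is the climb? A convention comes in at this point: unless something else is named, an energy here is an electronic energy at ωB97M-V/def2-TZVP on geometries from B3LYP-D3(BJ)/def2-SVP in the gas phase, and a barrier is counted from the separated molecules. The calculation gives a 14.1 kcal/mol barrier in electronic energy above the separated molecules at ωB97M-V/def2-TZVP//B3LYP-D3(BJ)/def2-SVP in the gas phase. What is that climb made of? In the calculation, the 34.9 kcal/mol of electronic energy to distort partner A, the 12.0 kcal/mol of electronic energy to distort partner B and the electronic interaction energy of -39.2 kcal/mol between them add up to the barrier of 7.7 kcal/mol in electronic energy above the separated molecules at B3LYP-D3(BJ)/def2-SVP in the gas phase.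

Now the items one by one. On the barrier: the blind forecast of 27.0 kcal/mol for the barrier in electronic energy above the separated molecules at ωB97M-V/def2-TZVP//B3LYP-D3(BJ)/def2-SVP in the gas phase came out 12.9 kcal/mol too high. On the place of the transition state: the blind forecast that the transition state would be central holds: the transition state is central. On the carbon-carbon distance: the blind forecast of 2.10 Å for C1-C2 at the transition state came out 0.10 Å too short, which counts as a hit. On the new bond to hydrogen: the forecast of 1.25 Å for O6-H5 came out 0.02 Å too long, which counts as a hit.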